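The groups around the reacting atoms can be read straight off the drawing: `N#CC[N:4]=[N+:2]=[N-:1].c1cncc(C[C:3]#[CH:5])c1>>N#CC[n:4]1[n:2][n:1][cH:5][c:3]1Cc1cccnc1`. In the azide, the nitrogen chain runs N4, N2, N1. N4 carries a methylene group, and that methylene carries a cyano group. N2 stands in the middle and N1 at the far end of the chain. In the alkyne, C3 and C5 are joined by a triple bond. C5 is the terminal carbon and bears hydrogen. C3 carries a methylene group that links it to a pyridine ring. The cyano group and the pyridine ring are each set one methylene away from the reacting atoms.

The drawn product joins the two molecules through N4-C3 and N1-C5, the two bonds that form. It has a ring of five atoms, three nitrogens and two carbons. Inside that ring, N2 is bonded to N4 and to N1, and C3 stays bonded to C5, which keeps its hydrogen. N4 keeps the methylene with the cyano group and C3 keeps the methylene with the pyridine ring, so the two side groups stand on adjacent ring atoms.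

As drawn, from left to right, this step is a 1,3-dipolar cycloaddition of an azide to an alkyne.

Here the level is B3LYP-D3(BJ)/def2-SVP in the gas phase, energies are told in electronic energy and a barrier is measured from the complex of the two partners, save where something else is named. Further, by bond order is meant the Wiberg bond order in the IAO basis. What remains open is where the transition state lies, how high it stands and how far the forming bonds have come there.

The atoms to watch along the path are N4 and C3 on one side, N1 and C5 on the other. At 25% of the stretch of the path in which the bonds change, the electronic energy at B3LYP-D3(BJ)/def2-SVP in the gas phase is 18.2 kcal/mol above the complex of the two partners, with N4-C3 at 2.32 Å (bond order 0.19), N1-C5 at 2.15 Å (0.27).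

Where does the transition state lie on this path? The transition state comes at 30% of the stretch of the path in which the bonds change.

How high does it stand? The transition state carries an 18.5 kcal/mol barrier above the complex of the two partners, in electronic energy at B3LYP-D3(BJ)/def2-SVP in the gas phase. Beside it stands a 23.7 kcal/mol barrier above the complex of the two partners, in electronic energy at ωB97M-V/def2-TZVP//B3LYP-D3(BJ)/def2-SVP in the gas phase.

How far have the two forming bonds come at that transition state? At the transition state the two forming bonds stand, on average, at 23% of their change in bond order; under 40% counts as early and over 60% as late, so it is early; the per cent of the stretch measures something else, the place on the way. The path runs in one stage.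

N4, C3, N1 and C5 stay in view: at 74% of the stretch of the path in which the bonds change, the electronic energy at B3LYP-D3(BJ)/def2-SVP in the gas phase is 18.3 kcal/mol below the complex of the two partners, with N4-C3 at 1.83 Å (bond order 0.82), N1-C5 at 1.51 Å (1.07). From the point at 74% of that stretch the energy has 48.8 kcal/mol yet to fall to the minimum at the product end of the path. For the step, the calculation gives a reaction energy that comes to -67.1 kcal/mol between the minima at the two ends of the path, in electronic energy at B3LYP-D3(BJ)/def2-SVP in the gas phase.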